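A: `C[CH:3]1[C:4](=[O:9])[CH:11]1N>>[O+:9]#[C-:4].C/[CH:3]=[CH:11]/N` is the first reaction, `C[C:5](C)=[N:2]/[N:7]=[N:6]/N>>C[C:5]1(C)[N:2]=[N:7][N:6]1N` the second reaction. Do two barriers like these keep their order and their distance from each other on the way from electronic energy to free energy?

B: Let us read the drawings and leave the energies for later. What is the reactant of the first reaction?

A: `C[CH:3]1[C:4](=[O:9])[CH:11]1N` is a cyclopropanone. Its ring has three carbon atoms. C4 is the carbonyl carbon and holds O9 by a double bond. C3 bears a methyl group and a hydrogen. C11 bears an amino group and a hydrogen.

B: Which bonds of that ring go?

A: C11-C4 breaks and C3-C4 breaks. These are the two ring bonds that C4 holds. The third ring bond, C11-C3, rises to a double bond. Two bonds break in this reaction and no bond forms.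

B: What is there at the end that was not there at the start?

A: Two molecules. One is `[O+:9]#[C-:4]`, carbon monoxide, in which C4 and O9 are drawn with a triple bond, a formal minus on the carbon and a formal plus on the oxygen. The other is `C/[CH:3]=[CH:11]/N`, an enamine, with the methyl group still on C3 and the amino group still on C11, one at either end of the carbon-carbon double bond.

B: And the shape at the saddle point?

A: Three of the four labelled atoms form a ring at the transition state, and a bond that changes lies outside that ring.

B: Now the second reaction. What goes in?

A: `C[C:5](C)=[N:2]/[N:7]=[N:6]/N` is an open chain. C5 carries two methyl groups and is doubly bonded to N2. N2 is singly bonded to N7, and N7 is doubly bonded to N6. N6 bears an amino group, so the molecule holds four nitrogen atoms in a row.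

B: What changes along that chain?

A: C5-N6 forms, and the chain closes on itself. C5-N2 drops to a single bond. N7-N2 rises to a double bond. N7-N6 drops to a single bond. One bond forms and no bond breaks.

B: So the double bonds shift round while the ends meet. What comes out?

A: `C[C:5]1(C)[N:2]=[N:7][N:6]1N`, one molecule with a ring of four atoms, one carbon and three nitrogens. C5 keeps its two methyl groups and N6 keeps its amino group. The ring has one double bond, between N2 and N7. At the transition state the reacting atoms form a ring of four atoms.

B: Where are the two reactions alike, going by the drawings?

A: Each starts from one neutral molecule. Each has an amino group and at least one methyl group that sit on a reacting atom and keep their own bonds. Each has a small ring on one side of the arrow.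

B: And where are they unlike?

A: The first reaction opens its ring and the second reaction closes one. The labelled atoms of the first reaction are three carbons and an oxygen, those of the second reaction one carbon and three nitrogens. The first reaction ends with formal charges drawn in carbon monoxide, the second reaction with none drawn anywhere. Counting molecules and looking at the hydrogens, the first reaction's one reactant molecule ends as two molecules, the second reaction's stays one; in neither is a hydrogen among the atoms whose bonds form or break.

B: They differ in much else too, in their elements and in their rings. On what footing do the energies stand?

A: The level is ωB97M-V/def2-TZVP on geometries from B3LYP-D3(BJ)/def2-SVP in the gas phase throughout; each barrier is counted from the minimum at the reactant end of the path. The frequencies at B3LYP-D3(BJ)/def2-SVP give the zero-point and thermal terms; the temperature is 298.15 K. For the first reaction, in kcal/mol: 37.0 in electronic energy, 35.2 with zero-point energy, 35.3 as an enthalpy, 35.1 as a free energy (harmonic, 1 atm), 35.1 as a free energy (low modes after Grimme, 1 M). The barrier of the second reaction, kind by kind, in kcal/mol: 36.8 (electronic energy), 36.3 (with zero-point energy), 35.7 (enthalpy), 37.0 (free energy, harmonic, 1 atm), 37.1 (free energy, low modes after Grimme, 1 M).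

B: What does zero-point energy do to each barrier?

A: In the calculation, adding zero-point energy moves the first reaction's barrier by -1.8 kcal/mol and the second reaction's by -0.5 kcal/mol: the first reaction's step is the lower by 1.3 kcal/mol.

B: And the step from enthalpy to free energy?

A: There, from enthalpy to free energy (harmonic, 1 atm) the second reaction's barrier shifts by +1.3 kcal/mol and the first reaction's by -0.2 kcal/mol; 1.5 kcal/mol lies between the two steps, and the higher one is the second reaction's.

B: How do the two zero-point steps sit among other computed reactions of their own kind?

A: Set against its family, the first reaction's zero-point step, -1.8 kcal/mol, lies above the last tenth of the 1,588 computed reactions in which one molecule ends as more: median -4.2 kcal/mol, first and last tenth -6.1 kcal/mol and -2.3 kcal/mol. For the other family, -0.5 kcal/mol is the second reaction's zero-point step; the 5,363 computed reactions in which one molecule stays one have a median of -2.2 kcal/mol, with the first tenth at -3.9 kcal/mol and the last at -0.9 kcal/mol: it lies above the last.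

B: The fifth entry of each list also changes the standard state. What does that do here?

A: Moving the standard state from 1 atm to 1 M leaves both free-energy barriers as they are: in each reaction one species goes in and one saddle point comes out.

B: Then back to the opening question: what of order and distance?

A: From one end of the lists to the other, the two barriers, within 1.0 kcal/mol of each other in electronic energy, lie 2.0 kcal/mol apart in free energy (low modes after Grimme, 1 M), the second reaction's the higher.

B: Which of the two has the lower zero-point step, and how often does a pair of this kind fall that way?

A: Here, as in 66 of 100 pairs of this kind, the reaction whose molecule ends as more has the lower zero-point step.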